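`C/[C:8](CC#N)=[S+:5]\[O-:1].N#C[C:9]#[C:6]C#N>>C[C@:8]1(CC#N)[S:5][O:1][C:6](C#N)=[C:9]1C#N`

`CC(C)/[C:8](C)=[S+:5]/[O-:1].N#C[C:9]#[C:6]C#N>>CC(C)[C@@:8]1(C)[S:5][O:1][C:6](C#N)=[C:9]1C#N`

As drawn, from left to right, either reaction is a 1,3-dipolar cycloaddition of a sulfine (a thiocarbonyl oxide) to an alkyne.

The cyanomethyl member and the isopropyl member share one alkyne, whose carbons C9 and C6 are joined by a triple bond and each carry a cyano group. They also share the reacting unit of the sulfine: C8 is double-bonded to S5, which bears a formal positive charge and is bonded to O1, which bears a formal negative charge. C8 also carries a methyl group in both. In both reactions two bonds form, C8-C9 and O1-C6. C8-S5 drops to a single bond, and C9-C6 becomes a double bond. No bond breaks as drawn. The one changed group is the remaining substituent on C8, which is itself an atom that forms a new bond. The cyanomethyl member has a methylene carbon there, bearing a cyano group; the isopropyl member has a carbon bearing two methyl groups. Each product is a neutral five-membered ring running C8, S5, O1, C6, C9, in which C8 is a saturated carbon holding the methyl group and the varied group.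

The numbers compared are electronic energies in the gas phase; no structure is optimised anew for either level: the geometries are those of B3LYP-D3(BJ)/def2-SVP; a gap is called only where it is larger than 1.0 kcal/mol; the zero of both barriers is the separated molecules. The barriers at M06-2X/def2-TZVP are 19.9 kcal/mol for the cyanomethyl member and 17.3 kcal/mol for the isopropyl member; the gap is 2.6 kcal/mol, and the lower barrier is the isopropyl member's. At ωB97M-V/def2-TZVP the barrier is 19.3 kcal/mol for the cyanomethyl member and 16.9 kcal/mol for the isopropyl member; between the two lies a gap of 2.4 kcal/mol, the isopropyl member being the lower. Between M06-2X/def2-TZVP and ωB97M-V/def2-TZVP the two barriers move by -0.6 kcal/mol (the cyanomethyl member) and -0.4 kcal/mol (the isopropyl member); taken as the isopropyl member's barrier less the cyanomethyl member's, the gap is -2.6 kcal/mol at M06-2X/def2-TZVP and -2.4 kcal/mol at ωB97M-V/def2-TZVP, a move of 0.2 kcal/mol. Over 566 counted pairs, made of 461 reactions of this class, 0.6 kcal/mol is the median size of a barrier's move and 0.2 kcal/mol that of a gap's; eight of ten gaps move by 0.5 kcal/mol or less; counted over the 259 pairs whose gap is called at M06-2X/def2-TZVP: the same order at ωB97M-V/def2-TZVP in 251, the other order in none, too close to call in 8; this pair is one of those counted. When a further pair of the class is taken up, what the gap is at M06-2X/def2-TZVP serves as the estimate at ωB97M-V/def2-TZVP, and eight of ten stay within 0.5 kcal/mol of that; a single barrier is another matter: its median move, 0.6 kcal/mol, is at least twice the gap's, 0.2 kcal/mol; what is counted is what the change of level does to a pair's gap, not the error of either level. With 0.2 kcal/mol, the move of this pair's gap lies within the allowance of 0.5 kcal/mol; the order of the two holds, with the isopropyl member the lower at M06-2X/def2-TZVP as at ωB97M-V/def2-TZVP.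

How often such an estimate holds was counted on some computed cases of the class; for further cases it may hold less often.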